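`C=C/[CH:4]=[N+:9](/C)[CH2-:7].C[Se][CH:2]=[CH2:6]>>C=C[C@H:4]1[N:9](C)[CH2:7][CH2:6][C@H:2]1[Se]C`

`C/[N+:9]([CH2-:7])=[CH:4]/[C:1](C)=O.C[Se][CH:2]=[CH2:6]>>C[Se][C@H:2]1[C@@H:4]([C:1](C)=O)[N:9](C)[CH2:7][CH2:6]1`

The pair shown is made of two reactions of a single class: each time, from left to right as drawn, a 1,3-dipolar cycloaddition of an azomethine ylide to an alkene.

The vinyl member and the acetyl member share one alkene on the left-hand side: a carbon-carbon double bond, C2-C6, with a methylseleno group on C2. The other molecule on the left-hand side of each member is an azomethine ylide: N9 carries a methyl group and a formal plus charge, and is double-bonded to C4 and single-bonded to C7, the methylene end with a formal minus charge. On the right-hand side of each stands one molecule, neutral as drawn, with a five-membered ring of N9, C4, C2, C6 and C7. That ring holds two bonds missing on the left: C4-C2 forms and C7-C6 forms. C2-C6 drops to a single bond, and so does C4-N9. No pair of atoms bonded on the left stands unbonded on the right, and the formal charges on N9 and C7 are gone. The one changed group sits on C4: a vinyl group in the vinyl member, an acetyl group in the acetyl member, attached there through its carbonyl carbon C1. C4 is itself an atom whose bonds change, so the group stands directly on one on both sides: on the left on a carbon of the C4-N9 double bond, on the right on a ring carbon bonded to N9 and C2.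

A reaction energy is, for both members, the difference between the separate, relaxed molecules of the two sides, left-hand side subtracted from right-hand side; the four numbers rest on the structures optimised at B3LYP-D3(BJ)/def2-SVP; which member has the lower, that is the more negative, reaction energy is said only for differences above 1.0 kcal/mol; only the level changes; the reaction energies stay electronic and in the gas phase.

Taken at B3LYP-D3(BJ)/def2-SVP, the reaction energy is -58.5 kcal/mol in the vinyl member's case and -51.4 kcal/mol in the acetyl member's; the vinyl member's reaction energy is the lower of the two, by 7.1 kcal/mol.

The vinyl member has a reaction energy of -51.7 kcal/mol at B3LYP-D3(BJ)/def2-TZVP, the acetyl member one of -43.5 kcal/mol: the vinyl member is lower in reaction energy by 8.2 kcal/mol.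

On paper, the acetyl member's reaction forwards and the vinyl member's backwards add up to an exchange, whose energy is the acetyl member's reaction energy less the vinyl member's.

The shifts from B3LYP-D3(BJ)/def2-SVP to B3LYP-D3(BJ)/def2-TZVP are +6.8 kcal/mol (the vinyl member) and +7.9 kcal/mol (the acetyl member); the difference reads +7.1 kcal/mol at B3LYP-D3(BJ)/def2-SVP and +8.2 kcal/mol at B3LYP-D3(BJ)/def2-TZVP and so changes by 1.1 kcal/mol.

In this class, where 603 pairs of 487 reactions are counted, a reaction energy shifts by 6.9 kcal/mol in the median, a difference by 0.5 kcal/mol (sizes only); eight in ten differences change by 1.1 kcal/mol at most; ranking is possible at B3LYP-D3(BJ)/def2-SVP for 488 pairs: at B3LYP-D3(BJ)/def2-TZVP the ranking comes out the same in 441, opposite in none, too close to call in 47; this pair is one of the pairs counted for the class.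

For one more pair from the class, the difference at B3LYP-D3(BJ)/def2-TZVP can be put equal to the one at B3LYP-D3(BJ)/def2-SVP, a rule that is off by 1.1 kcal/mol or less eight times out of ten; the ranking is kept in 441 of 488 ranked pairs; a difference changes by 0.5 kcal/mol in the median, a reaction energy on its own shifts by 6.9 kcal/mol: at least twice as much; agreement between the two settings is counted; the accuracy of either level is a separate matter.

In this pair the difference changes by 1.1 kcal/mol, within the rule's 1.1 kcal/mol; and the vinyl member keeps the lower reaction energy from B3LYP-D3(BJ)/def2-SVP to B3LYP-D3(BJ)/def2-TZVP.

How often such an estimate holds was counted on some computed cases of the class; for further cases it may hold less often.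

B3LYP-D3(BJ)/def2-TZVP puts the reaction energies too high: on the same geometries ωB97M-V/def2-TZVP gives -66.1 kcal/mol for the vinyl member and -56.4 kcal/mol for the acetyl member.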